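In the step `CC[C:3]#[N+:7][CH2-:9].C[Si](C)(C)[C:8]#[CH:4]>>CC[C:3]1=[N:7][CH2:9][CH:4]=[C:8]1[Si](C)(C)C`, C3 of the nitrile ylide carries an ethyl group and is triply bonded to N7, which holds the formal positive charge; N7 is joined to the methylene carbon C9, which holds the formal negative charge. In the alkyne, C8 carries a trimethylsilyl group and the terminal carbon C4 carries one hydrogen. As drawn, from left to right, this step is a 1,3-dipolar cycloaddition of a nitrile ylide to an alkyne. The two ends of the ylide, C3 and C9, each take one alkyne carbon: C3-C8 forms at the silyl-bearing carbon and C9-C4 forms at the terminal carbon. C8-C4 drops from a triple to a double bond, and the carbon-nitrogen triple bond at C3 becomes a double bond. New in the product is an uncharged five-membered ring of four carbons and one nitrogen, in which C3 and C8 are ring neighbours bearing the ethyl and trimethylsilyl groups, and C9 is a methylene between N7 and C4. The geometries come from B3LYP-D3(BJ)/def2-SVP; the barriers, electronic energies in the gas phase, count from the separated molecules. From B3LYP-D3(BJ)/def2-SVP to B3LYP-D3(BJ)/def2-TZVP this step's barrier goes from 2.4 kcal/mol to 4.1 kcal/mol: by +1.7 kcal/mol. In its class the 415 steps computed alike have a median move of +1.6 kcal/mol; eight of ten of those steps lie between +1.3 kcal/mol and +2.2 kcal/mol: this step lies inside that span. Take what B3LYP-D3(BJ)/def2-SVP gives for the barrier of a next step computed alike, add the class's median, and the result estimates the B3LYP-D3(BJ)/def2-TZVP barrier within an allowance of 0.6 kcal/mol: eight of ten or more of the counted steps lay inside. Left as they are, this step's two barriers are 1.7 kcal/mol apart; the median puts the sum at 4.0 kcal/mol, a distance of 0.1 kcal/mol: within the allowance. This step is itself among the 415 steps counted.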